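In `CC(C)C/[C:3]([CH:8]=[CH2:9])=[CH:1]/[CH:5]=[C:6]=O>>CC(C)C[C:3]1=[CH:8][CH2:9][C:6](=O)[CH:5]=[CH:1]1`, an isobutyl group stands on C3, one hydrogen each on C1, C5 and C8, and two hydrogens on C9, while C6 carries the oxygen of the ketene. The step drawn here, read from left to right, is a six-electron ring closure of a dienylketene to a cyclohexa-2,4-dienone. The reactant holds an open chain of six carbon atoms, running C9, C8, C3, C1, C5, C6, with double bonds drawn at C8-C9, C1-C3 and C5-C6. C9 is the methylene end of the vinyl group on C3. C6 is the central carbon of the ketene unit, joined to C5 by one double bond and to oxygen by another. Of the six chain atoms, C3 alone carries a carbon substituent. The isobutyl group is joined to C3 through its methylene carbon, and its branching carbon, with two methyl groups, stands next to that methylene.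

The two ends of the chain, C9 and C6, become bonded to each other. C6-C9 forms, and it is the one new bond of the step. C8-C9 drops to a single bond. C1-C3 drops to a single bond. C6-C5 drops to a single bond. C3-C8 rises to a double bond. C5-C1 rises to a double bond. No bond between two atoms is lost, and the carbon-oxygen bond is drawn double on both sides. The drawn hydrogen counts at C1, C5, C8 and C9 are the same in reactant and product, so no hydrogen moves, and the two structures are isomers.

The product is a six-membered carbocycle made up of C3, C8, C9, C6, C5 and C1. In it, C6 is a ketone carbon between C5 and C9, and C9 is the ring methylene between C6 and C8. C3 keeps its isobutyl group and now stands in the ring, with a double bond to C8 and a single bond to C1. C5 and C1 carry the second ring double bond, which stands next to the ketone carbon.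

At B3LYP-D3(BJ)/def2-SVP in the gas phase: electronic energies, counted from the minimum at the reactant end of the path; a bond's progress is the share made of its change in Wiberg bond order between the path's two ends. 6.0 kcal/mol up to the saddle point, -31.2 kcal/mol from end to end of the path. The saddle point has C6-C9 at 2.21 Å (bond order 0.28). There the forming bond has come 27% of its way; in its class, 94 steps computed alike, the median is 28% and eight of ten lie between 25% and 29%: this step lies inside that span. Up to a reaction energy of -28.2 kcal/mol, their median, these steps make up the more downhill half, with saddle points at a median of 27%; the other half at 28%: within a point of each other: in this class the two halves do not part; this step is of the more downhill half. Its class beside two others computed alike, in the order of their median reaction energies; each gives that median and the median of how far the bonds have come at the saddle points: 410 steps of the kind a 1,3-dipolar cycloaddition of a nitrile sulfide to an alkene: -33.6 kcal/mol, 27%; this step's own class, 94 steps: -28.2 kcal/mol, 28%; 74 steps of the kind a loss of dinitrogen from a 2,5-disubstituted tetrazole to a nitrile imine: +20.4 kcal/mol, 68%. Within 3 points of the median of this step's class: there lie eight of ten or more of its steps, and so much a next step of the class has to allow for. At the more reliable ωB97M-V/def2-TZVP the median reaction energy for the 1,3-dipolar cycloaddition of a nitrile sulfide to an alkene would be about -44 kcal/mol in place of -33.6 kcal/mol.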